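`Fc1cc(F)cc(S[C:6]([O:9][CH2:7][CH:5]=[CH2:4])=[S:8])c1`

C6 is the central carbon on the left of `Fc1cc(F)cc(S[C:6]([O:9][CH2:7][CH:5]=[CH2:4])=[S:8])c1>>Fc1cc(F)cc(S[C:6](=[O:9])[S:8][CH2:4][CH:5]=[CH2:7])c1`, and three groups sit on it: S8 by a double bond, O9 by a single bond, and a sulfur that carries a benzene ring with two fluorines, each meta to that sulfur.

As drawn, from left to right, this step is a [3,3] rearrangement of an O-allylic thiono compound to the S-allylic thiolo compound, drawn as one step.

O9 carries an allyl chain. Its carbon C7 is a methylene bonded to O9 and C5; C5 bears one hydrogen and is joined by a double bond to C4, a methylene end. C4, C5 and C7 carry hydrogens and nothing else.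

The bond S8-C4 forms, between the thiocarbonyl sulfur and the alkene end of the chain. O9-C7 breaks, which takes the chain off oxygen. Within the thiocarbonyl unit, C6-O9 rises to a double bond and S8-C6 drops to a single bond: C6 ends as a carbonyl carbon with two sulfurs on it, the aryl one and S8. Along the chain, C7-C5 rises to a double bond and C5-C4 drops to a single bond. C7 is the methylene end of the new alkene on the right, and C4 is the methylene on S8. At the saddle point, the reacting atoms S8, C6, O9, C7, C5 and C4 form a ring of six atoms in a chair shape.

Barriers are told in electronic energy, at B3LYP-D3(BJ)/def2-SVP; no structure was relaxed in a solvent model: each such model acts on the gas-phase geometries as they are; every barrier is taken from the reactant at its lowest located minimum. For this step a barrier of 24.8 kcal/mol in the gas phase stands beside one of 23.7 kcal/mol in a conductor-like polarizable continuum model of toluene; the shift with the change of medium is -1.1 kcal/mol. Among the steps counted for the class, 367 in all, the median shift of the barrier is -0.9 kcal/mol; eight of ten lie between -1.3 kcal/mol and -0.3 kcal/mol; this step, itself counted, lies within that span. Where a further step of this class comes in, its barrier in the gas phase less 0.9 kcal/mol stands for the one in the conductor-like model of toluene, in most cases within 0.6 kcal/mol (so far does the span reach from its median); that margin is on the change of medium alone; with 0.6 kcal/mol of margin on 0.9 kcal/mol, eight cases of ten share the sign of the shift, while its size runs from -1.3 kcal/mol to -0.3 kcal/mol. For the step at hand, 24.8 kcal/mol less 0.9 kcal/mol gives 23.9 kcal/mol; the barrier computed in the conductor-like model of toluene is 23.7 kcal/mol, so that 0.2 kcal/mol lies between the two, inside the margin; with nothing taken off the gap would be 1.1 kcal/mol.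

How often such an estimate holds was counted on some computed cases of the class; for further cases it may hold less often.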